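Bonds to make in `Fc1cccc([N:8]=[N+:4]=[N-:9])c1.C[Se][CH:3]=[CH2:2]>>C[Se][C@@H:3]1[N:8](c2cccc(F)c2)[N:4]=[N:9][CH2:2]1`: N8-C3 and N9-C2, two new ones. No bond is drawn as breaking outright. C3-C2 drops to a single bond, and N8-N4 drops to a single bond too. N8 carries the fluorinated benzene ring and C3 carries the methylselanyl group, while C2 is the methylene end and N9 is the terminal nitrogen of the azide. N4 stays between N8 and N9. The product holds a five-membered ring running C3, N8, N4, N9, C2.

As drawn, from left to right, this step is a 1,3-dipolar cycloaddition of an azide to an alkene.

At the saddle point the reacting atoms form a ring of five atoms. Open points for me: how high is the saddle point above the two starting molecules, how much energy comes out on the way to the product, and how far do those numbers differ from level to level?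

Geometries first. The saddle point and the minima on both sides were optimised at B3LYP-D3(BJ)/def2-SVP, and each other level in these notes is a single point on those structures. For everything below, here the level is B3LYP-D3(BJ)/def2-SVP in the gas phase, energies are told in electronic energy and a barrier is measured from the separated molecules, save where something else is named.

The saddle point comes out with a 12.7 kcal/mol barrier at B3LYP-D3(BJ)/def2-SVP in the gas phase, in electronic energy, above the separated molecules. For the product side, the calculation has a reaction energy of -29.9 kcal/mol at B3LYP-D3(BJ)/def2-SVP in the gas phase, in electronic energy, between the separate, relaxed molecules of the two sides.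

Now the single points, one name after another. The opening one carries a 19.4 kcal/mol barrier at B3LYP/6-31G(d)//B3LYP-D3(BJ)/def2-SVP in the gas phase, in electronic energy, above the separated molecules. Going from B3LYP-D3(BJ)/def2-SVP to B3LYP/6-31G(d)//B3LYP-D3(BJ)/def2-SVP, in electronic energy in the gas phase, raises the barrier, counted from the separated molecules, by 6.7 kcal/mol. Its product side comes to a reaction energy of -23.3 kcal/mol at B3LYP/6-31G(d)//B3LYP-D3(BJ)/def2-SVP in the gas phase, in electronic energy, between the separate, relaxed molecules of the two sides.

The next name on the same structures returns a 13.0 kcal/mol barrier at PBE0-D3(BJ)/def2-SVP//B3LYP-D3(BJ)/def2-SVP in the gas phase, in electronic energy, above the separated molecules. Going from B3LYP-D3(BJ)/def2-SVP to PBE0-D3(BJ)/def2-SVP//B3LYP-D3(BJ)/def2-SVP, in electronic energy in the gas phase, moves the barrier, counted from the separated molecules, by 0.3 kcal/mol: the two values count as about the same. For the product side, this single point has a reaction energy of -37.1 kcal/mol at PBE0-D3(BJ)/def2-SVP//B3LYP-D3(BJ)/def2-SVP in the gas phase, in electronic energy, between the separate, relaxed molecules of the two sides.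

Two names with the same opening letters remain, so I take them as a pair. The one on the double-zeta basis set gives a 17.9 kcal/mol barrier at ωB97X-D/def2-SVP//B3LYP-D3(BJ)/def2-SVP in the gas phase, in electronic energy, above the separated molecules. Going from B3LYP-D3(BJ)/def2-SVP to ωB97X-D/def2-SVP//B3LYP-D3(BJ)/def2-SVP, in electronic energy in the gas phase, raises the barrier, counted from the separated molecules, by 5.2 kcal/mol. Its product side stands at a reaction energy of -35.5 kcal/mol at ωB97X-D/def2-SVP//B3LYP-D3(BJ)/def2-SVP in the gas phase, in electronic energy, between the separate, relaxed molecules of the two sides.

Its partner on the triple-zeta basis set gives a 19.7 kcal/mol barrier at ωB97M-V/def2-TZVP//B3LYP-D3(BJ)/def2-SVP in the gas phase, in electronic energy, above the separated molecules, and its product side stands at a reaction energy of -31.9 kcal/mol at ωB97M-V/def2-TZVP//B3LYP-D3(BJ)/def2-SVP in the gas phase, in electronic energy, between the separate, relaxed molecules of the two sides. Going from B3LYP-D3(BJ)/def2-SVP to ωB97M-V/def2-TZVP//B3LYP-D3(BJ)/def2-SVP, in electronic energy in the gas phase, raises the barrier, counted from the separated molecules, by 7.0 kcal/mol.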